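`c1ccc([C:2]#[N+:3][CH2-:8])cc1.Brc1ccc([C:7]#[CH:9])cc1>>Brc1ccc([C:7]2=[CH:9][C:2](c3ccccc3)=[N:3][CH2:8]2)cc1`

`[CH:2]#[N+:3][CH2-:8].Brc1ccc([C:7]#[CH:9])cc1>>Brc1ccc([C:7]2=[CH:9][CH:2]=[N:3][CH2:8]2)cc1`

Read from left to right, both reactions drawn here are of one class: each is a 1,3-dipolar cycloaddition of a nitrile ylide to an alkyne.

The alkyne is the same molecule in the phenyl member and the hydrogen member: a benzene ring with a bromine atom para to an ethynyl group. Its inner alkyne carbon, C7, is attached to that ring, and its terminal carbon, C9, carries one hydrogen. The nitrile ylide has the same three-atom chain in both members: C2 is triple-bonded to N3, which bears the formal positive charge, and N3 is bonded to C8, a methylene carbon with the formal negative charge. The same two bonds form in both reactions: C2-C9 joins one end of the ylide to the terminal alkyne carbon, and C8-C7 joins the other end to the ring-bearing alkyne carbon. No bond breaks as drawn, and C9-C7 drops to a double bond. The one group that is changed stands on C2, an atom that gains a bond: the phenyl member has a phenyl ring there, the hydrogen member a hydrogen atom. Each product is a five-membered ring of four carbons and one nitrogen. In that ring, N3 is double-bonded to C2 and single-bonded to C8, C7 carries the bromine-bearing benzene ring, and C9 carries its hydrogen.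

The numbers compared are barriers at B3LYP-D3(BJ)/def2-SVP in the gas phase; which barrier is the lower is said only for gaps over 1.0 kcal/mol; one set of geometries, from B3LYP-D3(BJ)/def2-SVP, serves both kinds of energy, and the harmonic frequencies come from there too; the zero of both barriers is the separated molecules; the free energies are for 298.15 K, each molecule taken as an ideal gas at 1 atm; at the saddle point the two molecules move as one: of two molecules' translation and rotation only one molecule's is left, and the free energy counts that loss where the electronic energy does not.

In electronic energy, the phenyl member has a barrier of 4.1 kcal/mol and the hydrogen member one of 5.6 kcal/mol: the phenyl member has the lower barrier, by 1.5 kcal/mol.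

For the phenyl member the barrier in free energy is 15.5 kcal/mol, for the hydrogen member it is 17.1 kcal/mol, a gap of 1.6 kcal/mol with the phenyl member as the lower.

With the change of the kind of energy the phenyl member's barrier moves by +11.4 kcal/mol and the hydrogen member's by +11.5 kcal/mol; the hydrogen member's barrier less the phenyl member's makes a gap of +1.5 kcal/mol before the change and of +1.6 kcal/mol after, a move of 0.1 kcal/mol.

Across 164 counted pairs of 191 reactions in this class, the same change of the kind of energy moves a barrier by 12.4 kcal/mol in the median and a pair's gap by 0.5 kcal/mol, sizes without sign; eight of ten gaps move by 1.1 kcal/mol or less; counted over the 113 pairs whose gap is called in electronic energy: the same order in free energy in 100, the other order in 1, too close to call in 12; this pair is among those counted.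

For a further pair of this class, carry the gap over from electronic energy to free energy unchanged and allow 1.1 kcal/mol, which covers eight cases of ten; against a gap's 0.5 kcal/mol, a barrier's own median move is 12.4 kcal/mol: twice as much or more; the 1.1 kcal/mol comes from the spread of the gaps' moves and says nothing of the error of the harmonic treatment.

Here the gap moves by 0.1 kcal/mol, which is within the allowance of 1.1 kcal/mol; the phenyl member has the lower barrier in electronic energy and in free energy alike: the order holds.

How often such an estimate holds was counted on some computed cases of the class; for further cases it may hold less often.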